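On the ketene `O=[C:2]=[CH2:1]`, C1 bears two hydrogens and a double bond to C2, and C2 carries a second double bond to an oxygen. On the partner, the bromoketene `BrC=[C:7]=[O:6]`, C7 bears a double bond to O6 and a second double bond to a carbon that holds one bromine and one hydrogen. The bromine therefore sits on the atom next to C7, and C1, C2 and O6 carry no substituent beyond those named. The step as drawn is `O=[C:2]=[CH2:1].BrC=[C:7]=[O:6]>>O=[C:2]1[CH2:1]/[C:7](=C\Br)[O:6]1`. As drawn, from left to right, this step is a [2+2] cycloaddition of two ketenes to a 4-alkylidene beta-lactone (the diketene type). Each molecule has two consecutive double bonds that share a central carbon: C2 in the ketene and C7 in the bromoketene. Four labelled atoms take part, C1 and C2 from the ketene, C7 and O6 from the bromoketene. The ketene reacts at its carbon-carbon double bond, C1-C2, and the bromoketene reacts at its carbon-oxygen double bond, C7-O6. The new bond C1-C7 joins the methylene carbon of the ketene to the central carbon of the bromoketene. The new bond C2-O6 joins the central carbon of the ketene to the oxygen of the bromoketene. Two bonds form, each linking one molecule to the other. C1-C2 drops to a single bond, and C7-O6 drops to a single bond. The double bond from C2 to its unlabelled oxygen stays double as drawn, as does the double bond from C7 to the carbon that holds the bromine. New in the product `O=[C:2]1[CH2:1]/[C:7](=C\Br)[O:6]1` is a four-membered ring of C1, C2, O6 and C7. In it, C2 bears a carbonyl oxygen outside the ring, C7 bears an exocyclic double bond to the bromine-bearing carbon, and O6 links C2 and C7. Counted from the separated molecules; in this class two molecules meet at the saddle point; all at B3LYP-D3(BJ)/def2-SVP in the gas phase, the geometries and harmonic frequencies too. Vibrations keep half a quantum each even at absolute zero: the zero-point energy; its change on the way to the saddle point goes into the barrier. This reaction's barrier: 14.6 kcal/mol in electronic energy, 16.8 kcal/mol with zero-point energy; the correction is +2.2 kcal/mol. Four in five of 272 counted reactions of the class show a correction from +0.8 kcal/mol to +1.9 kcal/mol, median +1.3 kcal/mol. What to try on a further reaction of the class: add 1.3 kcal/mol, allow a margin of 0.6 kcal/mol; at least four cases in five stayed inside that. 14.6 kcal/mol plus 1.3 kcal/mol makes 15.9 kcal/mol; computed: 16.8 kcal/mol; the gap, 0.9 kcal/mol, lies outside the margin.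

How often such an estimate holds was counted on some computed cases of the class; for further cases it may hold less often.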